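A: Start with the groups on the ring of `C[n:2]1[n:5][n:3][c:1](-c2ccc(-c3cccc(F)c3)cc2)[n:9]1`. N2 carries the methyl group. C1 carries a phenyl ring, and that ring bears a fluorophenyl group. N5, N3 and N9 carry no substituent, and the ring has five atoms in all.

B: Which atoms stand next to the two substituted ones?

A: N2 has N5 and N9 as neighbours; C1 has N3 and N9. N9 links the two substituted atoms, and N5 and N3 are bonded to each other on the opposite stretch of the ring.

B: What does the step do to that ring?

A: Drawn in full, the step is `C[n:2]1[n:5][n:3][c:1](-c2ccc(-c3cccc(F)c3)cc2)[n:9]1>>C[N-:2][N+:9]#[C:1]c1ccc(-c2cccc(F)c2)cc1.[N:5]#[N:3]`. C1-N3 and N2-N5 break, and the pair N5 and N3 leaves as a triply bonded molecule of its own.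

As drawn, from left to right, this step is a loss of dinitrogen from a 2,5-disubstituted tetrazole to a nitrile imine.

B: What stays bonded in the organic product?

A: N9 stays bonded to both N2 and C1, and each substituent stays on its atom. The drawing shows a triple bond for C1-N9, a negative formal charge on N2 and a positive one on N9.

B: Where was the saddle point located, and how high does it stand?

A: The saddle point and the minima on both sides were optimised at B3LYP-D3(BJ)/def2-SVP, and every other level here is a single point on those geometries. Energies are given in electronic energy at B3LYP-D3(BJ)/def2-SVP in the gas phase, unless something else is named, and a barrier is counted from the reactant at its lowest located minimum. The calculation finds a 44.0 kcal/mol barrier in electronic energy above the reactant at its lowest located minimum at B3LYP-D3(BJ)/def2-SVP in the gas phase. Between the two sides of the step stands a 28.2 kcal/mol reaction energy in electronic energy between the separate, relaxed molecules of the two sides at B3LYP-D3(BJ)/def2-SVP in the gas phase.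

B: What do the other levels give on those structures? Take B3LYP/6-31G(d), which carries the same functional name.

A: That single point yields a 42.9 kcal/mol barrier in electronic energy above the reactant at its lowest located minimum at B3LYP/6-31G(d)//B3LYP-D3(BJ)/def2-SVP in the gas phase. For the two sides it yields a 25.0 kcal/mol reaction energy in electronic energy between the separate, relaxed molecules of the two sides at B3LYP/6-31G(d)//B3LYP-D3(BJ)/def2-SVP in the gas phase. Set against B3LYP-D3(BJ)/def2-SVP, B3LYP/6-31G(d)//B3LYP-D3(BJ)/def2-SVP lowers the barrier, counted from the reactant at its lowest located minimum, by 1.1 kcal/mol, both in electronic energy in the gas phase.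

B: Now PBE0-D3(BJ)/def2-SVP, which has the basis set of the geometry's own level?

A: Here the saddle point comes out with a 53.1 kcal/mol barrier in electronic energy above the reactant at its lowest located minimum at PBE0-D3(BJ)/def2-SVP//B3LYP-D3(BJ)/def2-SVP in the gas phase. The two sides come out with a 38.7 kcal/mol reaction energy in electronic energy between the separate, relaxed molecules of the two sides at PBE0-D3(BJ)/def2-SVP//B3LYP-D3(BJ)/def2-SVP in the gas phase. Set against B3LYP-D3(BJ)/def2-SVP, PBE0-D3(BJ)/def2-SVP//B3LYP-D3(BJ)/def2-SVP raises the barrier, counted from the reactant at its lowest located minimum, by 9.1 kcal/mol, both in electronic energy in the gas phase.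

B: That leaves the pair with the triple-zeta basis set. What does M06-2X/def2-TZVP give?

A: Its single point shows a 50.8 kcal/mol barrier in electronic energy above the reactant at its lowest located minimum at M06-2X/def2-TZVP//B3LYP-D3(BJ)/def2-SVP in the gas phase. The two sides stand at a 25.5 kcal/mol reaction energy in electronic energy between the separate, relaxed molecules of the two sides at M06-2X/def2-TZVP//B3LYP-D3(BJ)/def2-SVP in the gas phase. Set against B3LYP-D3(BJ)/def2-SVP, M06-2X/def2-TZVP//B3LYP-D3(BJ)/def2-SVP raises the barrier, counted from the reactant at its lowest located minimum, by 6.8 kcal/mol, both in electronic energy in the gas phase.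

B: And ωB97X-D/def2-TZVP, the last of them?

A: This single point shows a 52.2 kcal/mol barrier in electronic energy above the reactant at its lowest located minimum at ωB97X-D/def2-TZVP//B3LYP-D3(BJ)/def2-SVP in the gas phase. Its figure for the two sides is a 28.3 kcal/mol reaction energy in electronic energy between the separate, relaxed molecules of the two sides at ωB97X-D/def2-TZVP//B3LYP-D3(BJ)/def2-SVP in the gas phase. Set against B3LYP-D3(BJ)/def2-SVP, ωB97X-D/def2-TZVP//B3LYP-D3(BJ)/def2-SVP raises the barrier, counted from the reactant at its lowest located minimum, by 8.2 kcal/mol, both in electronic energy in the gas phase.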